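What has to happen to the bonds in `C[C@]1(C2CC2)C[C@H:7]2[CH:9]=[N:1][C@@H:6]1[N:2]=[N:3]2>>C[C@]1(C2CC2)C[CH:7]=[CH:9][N:1]=[CH:6]1.[N:3]#[N:2]`, and how high is the barrier for it?

Start with the bonds that have to break: C7-N3 and N2-C6. Two bonds break and none forms. Those two bonds are the only links between the nitrogen pair N2 and N3 and the rest of the molecule, so breaking them sets that pair free as dinitrogen.

Now look at the reactant as drawn. It is bicyclic, with C6 and C7 as the bridgeheads, each bearing one hydrogen. Three bridges of two atoms each run between them. One is N2 and N3, joined by a double bond. One is N1 and C9, also joined by a double bond. The third is a carbon pair: a methylene group bonded to C7 and a quaternary carbon bonded to C6, and that quaternary carbon bears a methyl group and a cyclopropyl group. Any two bridges, with the bridgeheads, make a six-membered ring.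

The breaking bonds are only part of the change. N3-N2 rises to a triple bond. C7-C9 rises to a double bond, and C6-N1 rises to a double bond. N1-C9 drops to a single bond. Trace these six bonds and they make a closed loop through the reactant: C7 to N3, N3 to N2, N2 to C6, C6 to N1, N1 to C9, and C9 back to C7. Going round it, a bond that gives up order alternates with one that takes up order.

What remains is the six-membered ring of the organic product: the quaternary carbon, the methylene group, C7, C9, N1 and C6. No hydrogen changes its place, and the methyl and cyclopropyl groups stay on the quaternary carbon, which is the one stereocentre left.

That leaves the height of the pass between the reactant and these products.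

No structure was relaxed in a solvent: each number there rests on single points at the gas-phase geometries and is set against the gas phase; energies are electronic, at B3LYP-D3(BJ)/def2-SVP, the barrier counted from the minimum at the reactant end of the path; 0.5 kcal/mol or less counts as about the same.

For this step the calculation gives a barrier of 7.1 kcal/mol in the gas phase.

Acetonitrile raises the barrier by 1.7 kcal/mol in the conductor-like model and raises it by 2.3 kcal/mol in SMD.

Toluene raises the barrier by 1.0 kcal/mol in the conductor-like model and raises it by 1.2 kcal/mol in SMD.

In the conductor-like model the barrier comes out 0.7 kcal/mol higher in acetonitrile than in toluene.

By charge is meant the IAO charge.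

The labelled atoms are C6, C7, C9, N1, N2 and N3 as drawn, and at them C7-N3 and N2-C6 break, C7-C9 and C6-N1 rise to double bonds, N3-N2 rises to a triple bond and N1-C9 drops to a single bond.

The labelled atoms bear about as much charge, whatever its sign, at the transition state as at the reactant end of the path.

In every 100 steps computed alike whose labelled atoms bear about as much charge, signs aside, at the transition state, acetonitrile in the conductor-like model lowers the barrier in 48, raises it in 17 and leaves it about the same in 35: this step belongs to the 17 with the higher barrier; in SMD acetonitrile raises this step's barrier.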